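Which bonds have to be made and broken in `COC(=O)[N-:1]/[N+:9](C)=[N:5]/C.C[C:8]#[C:3]CC#N>>COC(=O)[N:1]1[N:9](C)[N:5](C)[C:3](CC#N)=[C:8]1C`, and what stands at the reacting atoms on each side? The step drawn here, read from left to right, is a 1,3-dipolar cycloaddition of an azimine to an alkyne.

N5-C3 and N1-C8 have to be made: these are the two bonds that form, and no bond breaks outright. N5-N9, drawn double in the azimine, drops to a single bond, and C3-C8, drawn triple in the alkyne, becomes a double bond. The azimine `C/[N:5]=[N+:9](\C)[N-:1]C(=O)OC` is an open chain of three nitrogen atoms, N1, N9 and N5, with a negative formal charge on N1 and a positive formal charge on N9. N1 bears a methoxycarbonyl group, and N5 and N9 each bear a methyl group. The alkyne `C[C:8]#[C:3]CC#N` has a substituent at each end of its triple bond: C8 bears a methyl group, and C3 bears a cyanomethyl group, a methylene linked to a cyano group. As drawn, the methyl-bearing N5 meets the cyanomethyl-bearing C3, and the ester-bearing N1 meets the methyl-bearing C8. The left side of the reaction holds two molecules, and the right side holds one. The product `COC(=O)N1C(C)=C(CC#N)N(C)N1C` is a neutral molecule with a five-membered ring. That ring holds three nitrogen atoms in a row and two carbon atoms joined by a double bond.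

Everything here is at B3LYP-D3(BJ)/def2-SVP in the gas phase, the geometries and harmonic frequencies too; each reaction energy is the difference between the separate, relaxed molecules of the two sides: what the product side has, less what the reactant side has; in this class two molecules become one; free energies are for ideal gases at 298.15 K, each species at 1 atm. For this step the calculation gives a reaction energy of -66.5 kcal/mol in electronic energy and of -48.3 kcal/mol in free energy: its correction is +18.2 kcal/mol. +15.4 kcal/mol is the entropy term by itself: two freely moving molecules have become one, which trades translation and rotation for vibration; beside the entropy term stands +2.8 kcal/mol of zero-point energy and thermal enthalpy. Across all classes, over 22,021 computed steps in which two molecules become one (none larger than 28 non-hydrogen atoms), around a median of +18.1 kcal/mol, four in five of the corrections lie from +16.1 kcal/mol to +19.7 kcal/mol; where no class is known, add 18.1 kcal/mol to the electronic reaction energy and keep a margin of 2.0 kcal/mol. The margin is too narrow for some kinds of joining, though, whose correction is only about 15 kcal/mol. Counting this class alone, 413 steps give a median correction of +17.3 kcal/mol, four in five between +15.5 kcal/mol and +18.9 kcal/mol; this step lies inside that range. For a further step of the class: add 17.3 kcal/mol to its electronic reaction energy to obtain the one in free energy; margin 1.8 kcal/mol (how far that range reaches from its median); such a margin covers the correction alone and says nothing of how accurate either reaction energy is. Worked on this step, the rule by the count of molecules gives -48.4 kcal/mol; computed: -48.3 kcal/mol; 0.1 kcal/mol apart, inside the count's margin of 2.0 kcal/mol. By the class's median, -66.5 kcal/mol plus 17.3 kcal/mol, the estimate for this step is -49.2 kcal/mol: a gap of 0.9 kcal/mol to the computed -48.3 kcal/mol, inside the class's margin of 1.8 kcal/mol; here the coarser rule comes nearer.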